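Exam question: for the step `c1ccc([C:9]#[N+:2][CH2-:4])cc1.CCOC(=O)[C:5]#[CH:6]>>CCOC(=O)[C:5]1=[CH:6][C:9](c2ccccc2)=[N:2][CH2:4]1`, how high is the barrier, how long are the two forming bonds at the transition state, and where does that transition state lie on the path?

The forecaster could see the structures, the bonds that change, the level and the medium; it could see no number of the calculation. As drawn, from left to right, this step is a 1,3-dipolar cycloaddition of a nitrile ylide to an alkyne. Partner A is `[CH2-:4][N+:2]#[C:9]c1ccccc1`, which bears N2, C4 and C9, and partner B is `[CH:6]#[C:5]C(=O)OCC`, which bears C5 and C6. As drawn, C9 bears the phenyl ring and is joined to N2 by a triple bond. N2 carries the positive charge and C4 carries the negative charge. In partner B a triple bond joins C5 and C6, C5 bears the ethyl ester group, and C6 bears a hydrogen. The two bonds that form are C9-C6 and C4-C5. The drawn product has a five-membered ring with one nitrogen in it, and a double bond joins C5 and C6 in that ring, while another joins C9 and N2.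

The forecaster reasoned that the ylide was a high-lying dipole rich in electrons. It expected the ester group on C5 to pull electron density out of the alkyne. The forecaster concluded that the pairing was polarity matched and that the barrier should be low. The forecaster pictured carbene-like character at C9 and expected that carbon to pair with C6. It reasoned that C6 carried the larger acceptor lobe. C9-C6 was thought to be the more developed new bond at the transition state, and C4-C5 should still be long. The forecaster concluded that a low barrier and two long bonds would place the transition state early on the path.

Now the calculation. For the energies, the level is ωB97M-V/def2-TZVP//B3LYP-D3(BJ)/def2-SVP in the gas phase, the energies are given in electronic energy and a barrier is counted from the separated molecules, unless something else is named. The step as drawn comes with a reaction energy of -103.1 kcal/mol in electronic energy between the separate, relaxed molecules of the two sides at ωB97M-V/def2-TZVP//B3LYP-D3(BJ)/def2-SVP in the gas phase. Between the two ends, the path runs in one stage. For the climb to the transition state the calculation gives a barrier of 2.0 kcal/mol in electronic energy above the separated molecules at ωB97M-V/def2-TZVP//B3LYP-D3(BJ)/def2-SVP in the gas phase. The blind forecast of 5.0 kcal/mol for the barrier in electronic energy above the separated molecules at ωB97M-V/def2-TZVP//B3LYP-D3(BJ)/def2-SVP in the gas phase proved 3.0 kcal/mol too high.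

The two forming bonds are the next question. The optimised transition state has a C9-C6 distance of 2.36 Å at the transition state. The forecast of 2.25 Å for C9-C6 proved 0.11 Å too short, which counts as a hit. For the other forming bond the same structure shows a C4-C5 distance of 2.73 Å. The forecast of 2.55 Å for C4-C5 proved 0.18 Å too short. The finished ring has a C9-C6 distance of 1.48 Å at the product end of the path and a C4-C5 distance of 1.50 Å.

The cost of reaching the saddle point can be split by partner. Partner A shows an electronic distortion energy of partner A of 6.0 kcal/mol at B3LYP-D3(BJ)/def2-SVP in the gas phase. Partner B shows an electronic distortion energy of partner B of 4.2 kcal/mol at B3LYP-D3(BJ)/def2-SVP in the gas phase. Against these stands an electronic interaction energy of -11.9 kcal/mol between the two distorted partners at the transition state at B3LYP-D3(BJ)/def2-SVP in the gas phase.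

The electrons come next, and charges are IAO charges and bond orders are Wiberg bond orders in the IAO basis, at B3LYP-D3(BJ)/def2-SVP. Partner A's reacting carbons carry a charge of -0.07 e on C9 at the reactant end of the path and a charge of 0.04 e on C9 at the transition state. The other one has a charge of -0.28 e on C4 at the reactant end of the path and a charge of -0.24 e on C4 at the transition state. In partner B the computed values are a charge of -0.15 e on C6 at the reactant end of the path and a charge of -0.18 e on C6 at the transition state. Its ester-bearing carbon has a charge of -0.08 e on C5 at the reactant end of the path and a charge of -0.11 e on C5 at the transition state.

How far the bonds have come can be read from their orders. The forming bonds appear as C9-C6 with a bond order of 0.23 and C4-C5 with a bond order of 0.12. The bonds already present in the partners appear as C6-C5 with a bond order of 2.61 and C4-N2 with a bond order of 1.54. C9-C6 has covered 19% of the way to its product bond order, and C4-C5 has covered 10% of the way to its product bond order. On average the two forming bonds stand at 15% of their change in bond order. On the position of the saddle point along the path, the blind forecast that the transition state would be early holds: the transition state is early.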